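`C=[C:7]([OH:9])[C:8](N)=[C:4](C)C`

Which bond is made and which is broken between C4, C7 and O9 in `C=[C:7]([OH:9])[C:8](N)=[C:4](C)C>>C=[C:7]=[C:8](N)[C:4](C)(C)[OH:9]`?

Sorted by what happens to the bonds, this step stands with steps that start from one molecule, from two public data sets, recomputed at one level, in which likewise a carbon-oxygen bond forms, a carbon-oxygen bond breaks, a carbon-carbon single bond becomes a double bond and a carbon-carbon double bond becomes a single bond. Membership goes by the changing bonds and by which of them share an atom, not by what else the molecule bears; the largest member has 10 non-hydrogen atoms.

The bond to be made is C4-O9 and the bond to be broken is C7-O9: the oxygen O9 exchanges one carbon partner for another. Look at the reactant from that oxygen outward. It is a conjugated diene, and one of its double bonds is an enol. C7 carries the hydroxyl group, whose oxygen is O9, and a methylene end, and a single bond joins it to C8. C8 carries an amino group, and a double bond joins it to C4. C4 carries two methyl groups and no hydrogen. Three bonds separate O9 from C4 in this drawing. At the saddle point the reacting atoms C4, C8, C7 and O9 form a ring of four atoms. With the oxygen exchanged, C8-C4 drops to a single bond and C8-C7 rises to a double bond. The product is an allene: C7 now stands between two double bonds, one to C8 and one to the methylene carbon, and bears no other group. C8 bears the amino group on the allene, and C4 is now a saturated carbon bearing the hydroxyl group and two methyl groups.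

One level throughout, B3LYP-D3(BJ)/def2-SVP, geometries and harmonic frequencies included; 298.15 K, an ideal gas at 1 atm; in this class one molecule passes through the saddle point; each barrier is taken from the minimum at the reactant end of the path. Three terms lead from the electronic barrier to the free energy of activation: zero-point energy, thermal enthalpy, and minus the temperature times the entropy, each as a change. A correction of -2.5 kcal/mol leads from this step's barrier of 76.9 kcal/mol in electronic energy to 74.4 kcal/mol in free energy. 284 of this class's steps give a median correction of -2.2 kcal/mol; their middle four fifths span -3.3 kcal/mol to -0.7 kcal/mol; the step told here lies inside that range. On a further step of the class take 2.2 kcal/mol off the electronic barrier and keep a margin of 1.5 kcal/mol: that held in at least four of five counted steps. The rule's answer for this step is 74.7 kcal/mol, the calculated barrier 74.4 kcal/mol; they part by 0.3 kcal/mol: inside the margin.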